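Look at the drawing first, because everything today starts from it: `C[C:11]1=[C:10](Br)[C@H:3]2[O:5][C:7](=O)[C@:1]1(F)[CH:9]=[CH:4]2>>O=[C:7]=[O:5].C[c:11]1[c:1](F)[cH:9][cH:4][cH:3][c:10]1Br`. What sits on the reacting atoms? C1 carries fluorine and is joined to the carbonyl carbon C7. C3 carries a single hydrogen and is joined to O5. One atom further out, C11 bears a methyl group and C10 bears bromine, while C9 and C4 carry hydrogen. You can see that C7 and O5 make up a two-atom bridge between C1 and C3.

Which bonds have to go? C1-C7 breaks, and C3-O5 breaks. O5-C7 rises to a double bond, and C1-C9, C1-C11, C4-C3 and C3-C10 gain double-bond character as the ring turns into the drawn benzene ring.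

The step drawn here, read from left to right, is a retro-Diels-Alder loss of carbon dioxide from the bicyclic adduct of a 2-pyrone and an alkyne.

What would you guess from the structures alone? The forecaster reasoned that the ring carbons end up in an aromatic ring beside a very stable small molecule. The forecaster argued that this gain should outweigh the cost of breaking two sigma bonds, so the reaction energy should be negative before any entropy is counted. The forecaster expected the developing ring to stabilise the saddle point, so the barrier should sit under the cost of two isolated bond cleavages.

Now, how high is the climb? One convention first: energies are given in electronic energy at ωB97M-V/def2-TZVP//B3LYP-D3(BJ)/def2-SVP in the gas phase, unless something else is named, and a barrier is counted from the reactant at its lowest located minimum. The calculation arrives at a barrier of 18.9 kcal/mol in electronic energy above the reactant at its lowest located minimum at ωB97M-V/def2-TZVP//B3LYP-D3(BJ)/def2-SVP in the gas phase. The blind forecast of 26.0 kcal/mol for the barrier in electronic energy above the reactant at its lowest located minimum at ωB97M-V/def2-TZVP//B3LYP-D3(BJ)/def2-SVP in the gas phase lies 7.1 kcal/mol over the calculated value.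

That is the bare electronic figure, so let us walk up the ladder of energies. Zero-point energy is the vibrational energy that a molecule keeps even at absolute zero. Put that term in and you have a barrier of 17.2 kcal/mol in electronic energy with zero-point energy above the reactant at its lowest located minimum at ωB97M-V/def2-TZVP//B3LYP-D3(BJ)/def2-SVP in the gas phase. The next rung is enthalpy, with a barrier of 17.3 kcal/mol in enthalpy above the reactant at its lowest located minimum at ωB97M-V/def2-TZVP//B3LYP-D3(BJ)/def2-SVP in the gas phase. What does free energy say? Here you read a barrier of 17.0 kcal/mol in free energy (harmonic, 1 atm) above the reactant at its lowest located minimum at ωB97M-V/def2-TZVP//B3LYP-D3(BJ)/def2-SVP in the gas phase. Switch the standard state and the entry is a barrier of 17.0 kcal/mol in free energy (harmonic, 1 M) above the reactant at its lowest located minimum at ωB97M-V/def2-TZVP//B3LYP-D3(BJ)/def2-SVP in the gas phase. Now treat the low modes differently, and you find a barrier of 17.0 kcal/mol in free energy (low modes after Grimme, 1 atm) above the reactant at its lowest located minimum at ωB97M-V/def2-TZVP//B3LYP-D3(BJ)/def2-SVP in the gas phase. The last rung, with both changes made, is a barrier of 17.0 kcal/mol in free energy (low modes after Grimme, 1 M) above the reactant at its lowest located minimum at ωB97M-V/def2-TZVP//B3LYP-D3(BJ)/def2-SVP in the gas phase.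

From where is the climb counted? Take the other starting point and you read a barrier of 18.9 kcal/mol in electronic energy above the minimum at the reactant end of the path at ωB97M-V/def2-TZVP//B3LYP-D3(BJ)/def2-SVP in the gas phase.

And where does the step lead? The path ends with a reaction energy in electronic energy between the minima at the two ends of the path at ωB97M-V/def2-TZVP//B3LYP-D3(BJ)/def2-SVP in the gas phase that comes to -49.5 kcal/mol. The geometry level has a reaction energy in electronic energy between the minima at the two ends of the path at B3LYP-D3(BJ)/def2-SVP in the gas phase that comes to -54.8 kcal/mol. The step also carries a reaction energy in electronic energy between the separate, relaxed molecules of the two sides at ωB97M-V/def2-TZVP//B3LYP-D3(BJ)/def2-SVP in the gas phase that comes to -46.3 kcal/mol. The blind forecast of -48.0 kcal/mol for the reaction energy in electronic energy between the separate, relaxed molecules of the two sides at ωB97M-V/def2-TZVP//B3LYP-D3(BJ)/def2-SVP in the gas phase lies 1.7 kcal/mol under the calculated value and counts as a hit.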